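A: We stand at the reactant end of the path, where every bond is as drawn on the left. The step is `Fc1ccccc1[C@H:3]1[CH:1]=[CH:9][S:4]1>>Fc1ccccc1/[CH:3]=[CH:1]/[CH:9]=[S:4]`.

B: What is the ring on the left?

A: It has four atoms: C3, C1, C9 and S4. C3 carries a hydrogen and the fluorophenyl group, and S4 closes the ring by bonding to both C3 and C9. C1 and C9 share the ring's double bond. The fluorine stands on the benzene ring, on the carbon next to the one bonded to C3.

B: And the right side?

A: An open chain runs from the benzene ring through C3, C1 and C9 to S4. S4-C3 breaks. C1-C3 rises to a double bond, S4-C9 rises to a double bond, and C9-C1 drops to a single bond.

B: What becomes of C3?

A: On the left C3 is a stereocentre with four different neighbours: S4, C1, the hydrogen and the benzene ring. On the right it is a doubly bonded carbon with one hydrogen, and the stereocentre is gone.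

B: How is the step classed?

A: The step drawn here, read from left to right, is a four-electron ring opening of a 2H-thiete.

B: Which conventions do the numbers carry?

A: The level is B3LYP-D3(BJ)/def2-SVP in the gas phase, the energies are given in electronic energy and a barrier is counted from the minimum at the reactant end of the path, unless something else is named. Also, by bond order is meant the Wiberg bond order in the IAO basis.

B: Which bond do we watch along the path?

A: Watch S4-C3: 51% of the way along the stretch of the path in which the bonds change, the electronic energy at B3LYP-D3(BJ)/def2-SVP in the gas phase lies 14.4 kcal/mol above the minimum at the reactant end of the path; S4-C3 measures 2.43 Å (bond order 0.60).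

B: How high is the barrier?

A: The path has a barrier that comes to 14.7 kcal/mol in electronic energy above the minimum at the reactant end of the path at B3LYP-D3(BJ)/def2-SVP in the gas phase. Beside it stands a barrier that comes to 22.3 kcal/mol in electronic energy above the minimum at the reactant end of the path at ωB97M-V/def2-TZVP//B3LYP-D3(BJ)/def2-SVP in the gas phase.

B: Where does the transition state lie?

A: 58% of the stretch of the path in which the bonds change lies before the transition state. Early or late is judged here by the bond order: the breaking bond has come 51% of its way at the transition state (early under 40%, late over 60%), which makes it central; the place on the way, in per cent of the stretch, is a second measure. Along the path the bonds change in one stage.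

B: At which point of the stretch does S4-C3 pass the middle of its change?

A: S4-C3 reaches half of its change at 57% of the stretch of the path in which the bonds change.

B: And S4-C3 on the far side of the transition state?

A: Look again at S4-C3: 95% of the way along the stretch of the path in which the bonds change, the electronic energy at B3LYP-D3(BJ)/def2-SVP in the gas phase lies 7.9 kcal/mol above the minimum at the reactant end of the path; S4-C3 measures 2.75 Å (bond order 0.19). From the point at 95% of that stretch the energy has 20.3 kcal/mol yet to fall to the minimum at the product end of the path. The step has a -12.4 kcal/mol reaction energy in electronic energy between the minima at the two ends of the path at B3LYP-D3(BJ)/def2-SVP in the gas phase. With the geometries unchanged, a better level, ωB97M-V/def2-TZVP, gives this step a reaction energy of -4.3 kcal/mol.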